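`COC(=O)C[C:2]1([C:8](=O)[N:4]=[N+:7]=[N-:6])CCCC1`

Notes to self, start at C2: on the left it is a ring carbon carrying C8 of an acyl azide and also a methylene bearing a methyl ester, and the whole step reads `COC(=O)C[C:2]1([C:8](=O)[N:4]=[N+:7]=[N-:6])CCCC1>>COC(=O)C[C:2]1([N:4]=[C:8]=O)CCCC1.[N:7]#[N:6]`. As drawn, from left to right, this step is a Curtius rearrangement.

Left side, one molecule. The ring has five carbons, all saturated. C2 is one of them, and its other two bonds go to ring methylenes. C8 carries a carbonyl oxygen and a single bond to N4. N4 has two neighbours, C8 and N7, and is drawn with a double bond to N7. The azide chain runs N4, N7, N6, with a formal plus charge on N7 and a formal minus charge on N6; N7-N6 is drawn as a double bond.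

Right side, two molecules. One is an isocyanate: N4 stands directly on C2 and has C8 as its other neighbour, and C8 is the middle atom of a chain of N4, C8 and the oxygen, with a double bond on each side and no bond to any other carbon. The other molecule is dinitrogen, made of N7 and N6, drawn with a triple bond and carrying no formal charges.

Now the bond changes. One bond is new: C2-N4 forms. Two bonds are gone: C2-C8 breaks, and N4-N7 breaks. C8-N4 rises to a double bond. C2 passes from C8 to N4 in the same step.

The energies are electronic, in the gas phase; the geometries come from B3LYP-D3(BJ)/def2-SVP and stay the same at both levels; each reaction energy is taken between the separate, relaxed molecules of the two sides. At B3LYP/def2-SVP this step's reaction energy is -48.1 kcal/mol; at B3LYP-D3(BJ)/def2-SVP it is -45.2 kcal/mol: the reaction energy shifts by +2.9 kcal/mol. Among the 224 steps counted for this class, the same change of level shifts the reaction energy by +3.2 kcal/mol in the median, by +2.4 kcal/mol to +3.8 kcal/mol in eight of ten; this step is among those counted and lies inside that span. With a further step of this class in hand, add 3.2 kcal/mol to the value at B3LYP/def2-SVP, and the result estimates that step's reaction energy at B3LYP-D3(BJ)/def2-SVP, with a margin of 0.8 kcal/mol, that span's farthest reach from its median; such a margin covers the move from one level to the other and says nothing of the error left at the second. This step by the rule: -48.1 kcal/mol plus 3.2 kcal/mol comes to -44.9 kcal/mol, against -45.2 kcal/mol at B3LYP-D3(BJ)/def2-SVP; the difference, 0.3 kcal/mol, is inside the margin. For steps of this kind the more reliable ωB97M-V/def2-TZVP puts the reaction energy about 9 kcal/mol lower than B3LYP-D3(BJ)/def2-SVP does, which would make it about -54 kcal/mol for this step.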